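`C=C[N:5]=[N+:2]=[N-:3].C[C:1](C)=[CH:4]C=O`

A vinyl group sits on N5 of the azide `C=C[N:5]=[N+:2]=[N-:3]`, whose nitrogen chain runs on through N2 to the terminal N3; two methyl groups sit on C1 of the alkene `C[C:1](C)=[CH:4]C=O`, and C4 at the other end of its double bond carries one hydrogen and an aldehyde group. The reaction as drawn is `C=C[N:5]=[N+:2]=[N-:3].C[C:1](C)=[CH:4]C=O>>C=C[N:5]1[N:2]=[N:3][C:1](C)(C)[C@@H:4]1C=O`. In the azide N2 carries a formal positive charge and N3 a formal negative charge, and the product shows no formal charge on any atom. The azide offers N5 and N3 as the two ends of a three-atom unit, and the alkene offers C1 and C4 as the two ends of a double bond. Two bonds must form: N5-C4 forms between the nitrogen with the vinyl group and the carbon with the aldehyde group, and N3-C1 forms between the terminal nitrogen and the carbon with the two methyl groups. Both new bonds link atoms of different partners, and the two reactants give one product. Its ring has five members, three nitrogens and two carbons, with N2 between N5 and N3 and with C1 bonded to C4. C4-C1 drops to a single bond, and N5-N2 drops to a single bond as well. The one double bond in the product's ring is N2-N3, which is drawn double in the azide too. C4 becomes a stereocentre carrying hydrogen, the aldehyde group, N5 and C1, and C1 ends up with two methyl groups, C4 and N3 as its four neighbours. The vinyl group stays on N5 and the aldehyde group stays on C4, both as drawn in the reactants. At the transition state the reacting atoms form a ring of five atoms, and the aldehyde's carbonyl group is s-trans to the reacting C4-C1 double bond. How high is the barrier of this step?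

No structure was relaxed in a solvent: each number there rests on single points at the gas-phase geometries and is set against the gas phase; energies are electronic, at B3LYP-D3(BJ)/def2-SVP, the barrier counted from the complex of the two partners; 0.5 kcal/mol or less counts as about the same. The calculation finds a barrier of 21.4 kcal/mol in the gas phase. With the conductor-like model, acetonitrile raises the barrier by 1.5 kcal/mol; toluene raises it by 0.7 kcal/mol. With SMD, acetonitrile raises the barrier by 0.7 kcal/mol; toluene leaves it unchanged to the tenth of a kcal/mol: the second counts as about the same as in the gas phase. Between the conductor-like model and SMD the barrier differs most for acetonitrile: by 0.8 kcal/mol, SMD's being the lower. Charges are IAO charges. The labelled atoms are N5, N2 and N3 of the azide and C1 and C4 of the alkene, and at them N5-C4 and N3-C1 form and N5-N2 and C4-C1 drop to single bonds, with N2-N3 drawn double on both sides. The labelled atoms bear 0.35 e less charge, whatever its sign, at the transition state than at the reactant end of the path. Take 100 steps computed alike whose labelled atoms bear over 0.10 e less charge, signs aside, at the transition state: acetonitrile in the conductor-like model lowers the barrier in 31 of them, leaves it about the same in 36 and raises it in 33; this step is among the 33 with the higher barrier; in SMD acetonitrile raises this step's barrier.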